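Student: Which atoms change in this step, and what becomes of the ring?

Tutor: Start from the groups at the reacting atoms in `C[c:3]1[n:6][n:5][n:1](C(F)(F)F)[n:2]1>>C[C:3]#[N+:2][N-:1]C(F)(F)F.[N:6]#[N:5]`: a methyl group stands on C3 and a trifluoromethyl group stands on N1. The step drawn here, read from left to right, is a loss of dinitrogen from a 2-substituted tetrazole to a nitrile imine.

On the left stands one molecule, `C[c:3]1[n:6][n:5][n:1](C(F)(F)F)[n:2]1`, a ring of five atoms in which C3 is the only carbon. The ring runs C3, N6, N5, N1, N2, and N2 is bonded back to C3. N2, N5 and N6 carry no substituent.

On the right stand two molecules. One is the open chain `C[C:3]#[N+:2][N-:1]C(F)(F)F`, and the other is dinitrogen, `[N:6]#[N:5]`, made up of N5 and N6. Two bonds break: C3-N6 and N1-N5. The ring opens at both of them, and the N5 and N6 pair leaves as one molecule. No two atoms that lay apart in the ring are joined by a new bond on the product side. In the chain, C3 is triple-bonded to N2, which carries a formal positive charge. N1 carries a formal negative charge and is bonded to N2 and to the trifluoromethyl carbon. In dinitrogen, N5-N6 is drawn as a triple bond.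

All energies are electronic energies in the gas phase; both levels are run on one set of geometries, from B3LYP-D3(BJ)/def2-SVP; reaction energies are differences between the separate, relaxed molecules of the two sides. This step's reaction energy is 7.0 kcal/mol at B3LYP/def2-SVP and 10.6 kcal/mol at B3LYP-D3(BJ)/def2-SVP; the shift is +3.6 kcal/mol. Within the class, over 274 counted steps, the median shift is +3.6 kcal/mol, with eight of ten between +2.9 kcal/mol and +4.3 kcal/mol; among those counted, this step lies inside that span. On a further step of the class, its reaction energy at B3LYP/def2-SVP plus 3.6 kcal/mol stands for the one at B3LYP-D3(BJ)/def2-SVP, give or take 0.7 kcal/mol, that span's farthest reach from its median; it is the shift's spread that the margin measures: how near either level comes to the true value is another matter. On this step 7.0 kcal/mol plus 3.6 kcal/mol gives 10.6 kcal/mol, which is the value computed at B3LYP-D3(BJ)/def2-SVP to the tenth. On the same geometries the more reliable ωB97M-V/def2-TZVP gives this step a reaction energy of +8.6 kcal/mol.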